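Look at what sits on the reacting atoms in `CC[N:4]=[N+:2]=[N-:7].c1cc(C[C:3]#[CH:6])co1>>CC[n:4]1[n:2][n:7][c:3](Cc2ccoc2)[cH:6]1`. On the azide, N4 carries the ethyl group, N2 is the middle nitrogen with the formal positive charge, and N7 is the bare end nitrogen with the formal negative charge. On the alkyne, C6 is the terminal carbon and carries only its hydrogen. C3 carries a methylene group, and that methylene leads to a furan ring. N4-C6 and N7-C3 are the two new bonds. They close a ring of five atoms in the product, with N4, N2 and N7 in a row. The ethyl group stays on N4 and the methylene group stays on C3.

As drawn, from left to right, this step is a 1,3-dipolar cycloaddition of an azide to an alkyne.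

The saddle point and the minima on both sides were optimised at B3LYP-D3(BJ)/def2-SVP, and every other level here is a single point on those geometries. At the saddle point the reacting atoms form a ring of five atoms. How high is the climb to that structure at each level? What does each level give for the whole step? And how far apart do the levels stand?

Unless the sentence names something else, read every energy as electronic energy at B3LYP-D3(BJ)/def2-SVP in the gas phase and every barrier as measured from the separated molecules. For the climb to the saddle point, the calculation gives a barrier of 13.8 kcal/mol in electronic energy above the separated molecules at B3LYP-D3(BJ)/def2-SVP in the gas phase. Swapping the functional on the same basis set brings a barrier of 13.5 kcal/mol in electronic energy above the separated molecules at PBE0-D3(BJ)/def2-SVP//B3LYP-D3(BJ)/def2-SVP in the gas phase. Keeping that functional and changing the basis set brings a barrier of 16.7 kcal/mol in electronic energy above the separated molecules at PBE0-D3(BJ)/def2-TZVP//B3LYP-D3(BJ)/def2-SVP in the gas phase. Changing both functional and basis set once again yields a barrier of 19.3 kcal/mol in electronic energy above the separated molecules at ωB97X-D/6-311+G(d,p)//B3LYP-D3(BJ)/def2-SVP in the gas phase.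

Now the other end of the path, where the ring stands finished as `CCn1cc(Cc2ccoc2)nn1`. The geometry's own level has a reaction energy of -76.6 kcal/mol in electronic energy between the separate, relaxed molecules of the two sides at B3LYP-D3(BJ)/def2-SVP in the gas phase. The next single point has a reaction energy of -86.2 kcal/mol in electronic energy between the separate, relaxed molecules of the two sides at PBE0-D3(BJ)/def2-SVP//B3LYP-D3(BJ)/def2-SVP in the gas phase. The change of basis set comes with a reaction energy of -79.8 kcal/mol in electronic energy between the separate, relaxed molecules of the two sides at PBE0-D3(BJ)/def2-TZVP//B3LYP-D3(BJ)/def2-SVP in the gas phase. The remaining level has a reaction energy of -78.0 kcal/mol in electronic energy between the separate, relaxed molecules of the two sides at ωB97X-D/6-311+G(d,p)//B3LYP-D3(BJ)/def2-SVP in the gas phase.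

Back to the saddle point, and to the distance of each single point from the geometry's own level. With B3LYP-D3(BJ)/def2-SVP as the reference, PBE0-D3(BJ)/def2-SVP//B3LYP-D3(BJ)/def2-SVP moves the barrier, counted from the separated molecules, by no more than 0.3 kcal/mol, in electronic energy in the gas phase: the two values count as about the same. Next comes the change of basis set: with B3LYP-D3(BJ)/def2-SVP as the reference, PBE0-D3(BJ)/def2-TZVP//B3LYP-D3(BJ)/def2-SVP gives a barrier, counted from the separated molecules, that is 2.9 kcal/mol higher, in electronic energy in the gas phase. That leaves the final level of the series: with B3LYP-D3(BJ)/def2-SVP as the reference, ωB97X-D/6-311+G(d,p)//B3LYP-D3(BJ)/def2-SVP gives a barrier, counted from the separated molecules, that is 5.5 kcal/mol higher, in electronic energy in the gas phase.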